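`CC(=O)O[C@:9]1(C)[CH2:3][CH:1]=[N:2]1>>CC(=O)O/[C:9](C)=[N:2]/[CH:1]=[CH2:3]`

`CC(=O)c1ccc([C@:9]2(C)[CH2:3][CH:1]=[N:2]2)cc1>>CC(=O)c1ccc(/[C:9](C)=[N:2]/[CH:1]=[CH2:3])cc1`

The two reactions drawn here belong to one class: read from left to right, each is a four-electron ring opening of a 1-azetine.

Same in both, the acetoxy member and the 4-acetylphenyl member: the reactant is an azetine, a ring of carbons and a nitrogen with a carbon-nitrogen double bond in it. Going round it: C1 carries a hydrogen and is double-bonded to N2, N2 is single-bonded to C9, C9 is bonded to the methylene C3, and C3 closes the ring to C1. Same bond changes in both as well. C3-C9 breaks, and that opens the ring. In the same step C3-C1 rises to a double bond, N2-C9 rises to a double bond, and C1-N2 drops to a single bond. C9 also carries a methyl group in both, and it stays there.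

The change is the other group on C9, so it sits directly on an atom that loses a bond. In the acetoxy member that group is acetoxy, tied to C9 through its single-bonded oxygen. In the 4-acetylphenyl member it is a benzene ring tied to C9 through a ring carbon, with an acetyl group para to that carbon, further off. Each product is an open chain: a vinyl group on N2, and N2 double-bonded to C9, which keeps its methyl and the member's group.

Two barriers that lie 1.0 kcal/mol or less apart count as too close to call; the energies in both media rest on the geometries optimised in the gas phase; the kind of energy and the level stay the same throughout: electronic energy, at B3LYP-D3(BJ)/def2-SVP; either member's barrier starts from the reactant at its lowest located minimum.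

The acetoxy member comes to a barrier of 28.8 kcal/mol in the gas phase, the 4-acetylphenyl member to one of 30.9 kcal/mol, a gap of 2.1 kcal/mol with the acetoxy member as the lower.

In a conductor-like polarizable continuum model of acetonitrile the calculation gives 30.1 kcal/mol for the acetoxy member and 31.4 kcal/mol for the 4-acetylphenyl member: the acetoxy member has the lower barrier, by 1.3 kcal/mol.

Between the gas phase and the conductor-like model of acetonitrile the two barriers move by +1.3 kcal/mol (the acetoxy member) and +0.5 kcal/mol (the 4-acetylphenyl member): the gap (the 4-acetylphenyl member's barrier less the acetoxy member's) goes from +2.1 kcal/mol to +1.3 kcal/mol and so moves by 0.8 kcal/mol.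

Taking the counted pairs of the class together, 399 pairs of 336 reactions, the same change of medium moves a barrier by 0.4 kcal/mol in the median and a pair's gap by 0.4 kcal/mol, sizes without sign; eight of ten gaps move by 0.9 kcal/mol or less; of the 266 pairs whose gap is called in the gas phase, the order in the conductor-like model of acetonitrile is the same in 248, the reverse in none and too close to call in 18; this pair is one of those counted.

Should a further pair of this class come up, the gap in the conductor-like model of acetonitrile is usually found within 0.9 kcal/mol of the gap in the gas phase; the barriers themselves move no further in this class: 0.4 kcal/mol in the median against 0.4 kcal/mol; what is counted is what the change of medium does to a pair's gap, not the error of the continuum model.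

Here the gap moves by 0.8 kcal/mol, which is within the allowance of 0.9 kcal/mol; and the order stands: the lower barrier is the acetoxy member's in the gas phase and in the conductor-like model of acetonitrile.

How often such an estimate holds was counted on some computed cases of the class; for further cases it may hold less often.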